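`COC(=O)[C:7](C)=[N+:9]=[N-:5].FC[C:8]#[CH:6]`

C7 carries a methyl group and a methyl ester group, and it is joined to N9, which is joined in turn to the terminal nitrogen N5. In the other molecule, C8 carries a fluoromethyl group, C6 carries a hydrogen, and a triple bond links the two carbons. The reaction as drawn is `COC(=O)[C:7](C)=[N+:9]=[N-:5].FC[C:8]#[CH:6]>>COC(=O)[C@@:7]1(C)[N:9]=[N:5][CH:6]=[C:8]1CF`. As drawn, from left to right, this step is a 1,3-dipolar cycloaddition of a diazo compound to an alkyne. Partner A is `COC(=O)[C:7](C)=[N+:9]=[N-:5]`, which bears N5, C7 and N9, and partner B is `[CH:6]#[C:8]CF`, which bears C6 and C8.

Which bonds have to change? Two bonds form, C7-C8 and N5-C6, and they close a five-membered ring. C7-N9 drops to a single bond, and C8-C6 drops to a double bond. Bond orders are Wiberg bond orders in the IAO basis and charges are IAO charges, at B3LYP-D3(BJ)/def2-SVP.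

What should the groups on these atoms do to the two new bonds? One would expect the bonds to develop unequally. The forecaster reasoned that the ester group would damp the nucleophilic character of C7. It expected two substituted carbons to resist close contact, and it expected C7 to give up part of the ester conjugation as it pyramidalized. The small nitrogen end meeting the unsubstituted C6 should face less resistance, so N5-C6 should be further along than C7-C8 and should be the shorter contact. The forecaster thought that an alkyne without activating groups would react slowly, and it thought that the ester on C7 would add to the cost.

How far apart are the reacting atoms at the saddle point? The reacting atoms there form a ring of five atoms, with the carbonyl group on C7 s-trans. The optimised structure has C7-C8 at 2.30 Å and N5-C6 at 2.17 Å at the transition state. The forecast of 2.35 Å for C7-C8 proved 0.05 Å too long, which counts as a hit. As for the nitrogen end, the forecast of 2.28 Å for N5-C6 proved 0.11 Å too long, which counts as a hit. The closed ring has C7-C8 measuring 1.51 Å at the product end of the path and N5-C6 measuring 1.43 Å.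

How far has each new bond come in bond order? C7-C8 has covered 28% of the way to its product bond order at the transition state, and N5-C6 has covered 29% of the way to its product bond order. The blind forecast that N5-C6 would be further along than C7-C8 at the transition state does not hold: N5-C6 and C7-C8 are about equally far along at the transition state. The other bonds of the ring show a C7-N9 bond order of 1.24 at the transition state, a C8-C6 bond order of 2.51 and an N9-N5 bond order of 2.28. On average the two forming bonds stand at 29% of their change in bond order, and the transition state is early.

Does the path pause anywhere between the two ends? Along the path C7-C8 and N5-C6 change together, and the path has a single stage.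

Which pair of frontier orbitals lies closer in energy? The gap from the HOMO of partner A to the LUMO of partner B at B3LYP-D3(BJ)/def2-SVP, 6.5 eV, is larger than the gap from the HOMO of partner B to the LUMO of partner A at B3LYP-D3(BJ)/def2-SVP, 6.0 eV.

How high is the climb? The setting, unless another is named: electronic energy, ωB97M-V/def2-TZVP//B3LYP-D3(BJ)/def2-SVP, the gas phase, with a barrier measured from the complex of the two partners. The calculation arrives at a barrier of 21.5 kcal/mol at ωB97M-V/def2-TZVP//B3LYP-D3(BJ)/def2-SVP in the gas phase, in electronic energy, above the complex of the two partners. The blind forecast of 21.0 kcal/mol for the barrier in electronic energy above the complex of the two partners at ωB97M-V/def2-TZVP//B3LYP-D3(BJ)/def2-SVP in the gas phase proved 0.5 kcal/mol too low, which counts as a hit.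

Where does the step end? The path closes with a reaction energy of -45.3 kcal/mol at ωB97M-V/def2-TZVP//B3LYP-D3(BJ)/def2-SVP in the gas phase, in electronic energy, between the minima at the two ends of the path.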